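The bonds to be made in `Clc1ccc([C:6]#[N+:1][S-:7])cc1.c1coc([C:8]#[CH:9])c1>>Clc1ccc(-[c:6]2[n:1][s:7][c:8](-c3ccco3)[cH:9]2)cc1` are C6-C9 and S7-C8. The nitrile sulfide `[S-:7][N+:1]#[C:6]c1ccc(Cl)cc1` brings a chain of three atoms, C6, N1 and S7, with a chlorophenyl group on C6, a formal positive charge on N1 and a formal negative charge on S7. The alkyne `[CH:9]#[C:8]c1ccco1` brings C8, which bears the furan ring, and the terminal C9, which carries a hydrogen. C6 joins C9, S7 joins C8, and the five atoms C6, N1, S7, C8 and C9 then make up the five-membered ring of `Clc1ccc(-[c:6]2[cH:9][c:8](-c3ccco3)[s:7][n:1]2)cc1`. C6-N1 and C9-C8, drawn as triple bonds on the left, stand as bonds of that ring on the right. The step drawn here, read from left to right, is a 1,3-dipolar cycloaddition of a nitrile sulfide to an alkyne.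

The saddle point of this step and the minima on both sides were optimised at B3LYP-D3(BJ)/def2-SVP, the geometry's own level. Four other levels enter as single points on those geometries. How high is the barrier at each of them, and how far does the number differ from level to level? How far does the reaction energy differ? What follows is electronic energy at B3LYP-D3(BJ)/def2-SVP in the gas phase wherever nothing else is named, with each barrier counted from the separated molecules.

Three of the four levels share one functional and carry three different basis sets; the fourth keeps the basis set of the geometry's own level and carries another functional. For the opening basis set, in electronic energy in the gas phase, the change from B3LYP-D3(BJ)/def2-SVP to M06-2X/6-31G(d)//B3LYP-D3(BJ)/def2-SVP raises the barrier, counted from the separated molecules, by 3.9 kcal/mol. With the next basis set, in electronic energy in the gas phase, the change from B3LYP-D3(BJ)/def2-SVP to M06-2X/6-311+G(d,p)//B3LYP-D3(BJ)/def2-SVP raises the barrier, counted from the separated molecules, by 5.0 kcal/mol. For the third basis set, in electronic energy in the gas phase, the change from B3LYP-D3(BJ)/def2-SVP to M06-2X/def2-TZVP//B3LYP-D3(BJ)/def2-SVP raises the barrier, counted from the separated molecules, by 5.8 kcal/mol. Turning to the other functional, in electronic energy in the gas phase, the change from B3LYP-D3(BJ)/def2-SVP to ωB97X-D/def2-SVP//B3LYP-D3(BJ)/def2-SVP raises the barrier, counted from the separated molecules, by 4.0 kcal/mol.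

The barriers themselves come next, in the same order. The step on the geometry's own level faces a 6.1 kcal/mol barrier in electronic energy above the separated molecules at B3LYP-D3(BJ)/def2-SVP in the gas phase. With the opening basis set, the step faces a 10.0 kcal/mol barrier in electronic energy above the separated molecules at M06-2X/6-31G(d)//B3LYP-D3(BJ)/def2-SVP in the gas phase. Next comes an 11.1 kcal/mol barrier in electronic energy above the separated molecules at M06-2X/6-311+G(d,p)//B3LYP-D3(BJ)/def2-SVP in the gas phase. The third basis set brings an 11.9 kcal/mol barrier in electronic energy above the separated molecules at M06-2X/def2-TZVP//B3LYP-D3(BJ)/def2-SVP in the gas phase. With the other functional, the calculation yields a 10.1 kcal/mol barrier in electronic energy above the separated molecules at ωB97X-D/def2-SVP//B3LYP-D3(BJ)/def2-SVP in the gas phase.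

Now the reaction energies, from the two reactants to the ring product. The geometry's own level assigns the step a reaction energy in electronic energy between the separate, relaxed molecules of the two sides at B3LYP-D3(BJ)/def2-SVP in the gas phase that comes to -82.7 kcal/mol. The opening basis set brings a reaction energy in electronic energy between the separate, relaxed molecules of the two sides at M06-2X/6-31G(d)//B3LYP-D3(BJ)/def2-SVP in the gas phase that comes to -85.2 kcal/mol. Next stands a reaction energy in electronic energy between the separate, relaxed molecules of the two sides at M06-2X/6-311+G(d,p)//B3LYP-D3(BJ)/def2-SVP in the gas phase that comes to -81.3 kcal/mol. The third basis set brings a reaction energy in electronic energy between the separate, relaxed molecules of the two sides at M06-2X/def2-TZVP//B3LYP-D3(BJ)/def2-SVP in the gas phase that comes to -82.4 kcal/mol. The other functional closes the series with a reaction energy in electronic energy between the separate, relaxed molecules of the two sides at ωB97X-D/def2-SVP//B3LYP-D3(BJ)/def2-SVP in the gas phase that comes to -89.2 kcal/mol.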